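How high is the barrier that holds this ring in its starting shape? The molecule is `FC(F)(c1cc(cc(c1)C(F)(F)F)C[O:6][C@H:5]1[CH2:3][CH2:7][CH2:4][C@@H:8]([C@H:1]1[c:2]1ccccc1)[CH2:9]NC(=O)N)F`. What happens here is a cyclohexane ring leaving its chair. The ring in question is C8-C4-C7-C3-C5-C1, six carbons joined in a single loop, and its substituents occupy one unbroken stretch of it. C8 bears the methylene carbon C9, which leads through a nitrogen to a terminal urea. Its neighbour C1 bears C2, the ipso carbon of a phenyl ring. C5, next along, bears the ether oxygen O6, and beyond O6 a benzylic methylene leads to an aromatic ring with trifluoromethyl groups at both meta positions. The urea and the benzylic ether thus lie at opposite ends of the substituted stretch, with the phenyl ring between them. C4, C7 and C3 carry hydrogens alone and form the bare side of the ring. The substituted carbons C8, C1 and C5 are stereocentres whose configurations are fixed in the drawing, and every bond stays in place from start to end. The phenyl ring, the urea and the aromatic ether travel with the ring carbons that hold them.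

The origin of both geometries and energies is the neural network potential OrbMol v2. The drawing leaves several matters open. Which chair does the ring occupy at the start, and which of the groups on C8, C1 and C5 stands axial in it? Must a chair with an axial group be the lower of the two? Which shape does the ring reach at the end of the step, and how far does its pucker change on the way? The answers run through three points: in the chair, at the transition state, in the twist-boat.

The chair is the one in which C9 on C8 is equatorial, O6 on C5 is axial and C2 on C1 is equatorial. A chair with an axial group need not be the lower of the ring's two chairs. The ring sets out as a chair and finishes as a twist-boat. The ring's puckering amplitude moves from 0.56 Å through 0.56 Å in the transition structure to 0.76 Å.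

Gas-phase electronic energy is meant, measured from the starting form, if nothing else is said. Passage from the chair to the transition state takes a 10.9 kcal/mol barrier in electronic energy, alongside a free energy barrier of 11.0 kcal/mol at 298 K (Grimme's treatment of low modes). The path was traced from a single starting conformer. Counted from the start, the final form is 5.4 kcal/mol higher in electronic energy. The potential aims to copy ωB97M-V with def2-TZVPD. The twist-boat is held by 5.5 kcal/mol in electronic energy for the reverse step. In free energy at 298 K, end minus start is 5.3 kcal/mol. This is the first leg of a ring inversion; the way on to the other chair was not computed.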